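Let us start with what we can draw. On the board we have two dienes, `[CH2:1]=[CH:3][C:5](=[CH2:6])C` for the methyl member and `[CH2:1]=[CH:3][C:5](=[CH2:6])OC` for the methoxy member, and each meets the aldehyde `O=C/[CH:9]=[CH:2]/C(F)(F)F`. We number the diene chain C1, C3, C5, C6, with methylene ends at C1 and C6. The other molecule brings C2, which carries the trifluoromethyl group, and C9, which carries the aldehyde group. Two bonds form: C1-C2 and C6-C9. With them a ring of six carbons closes. The one thing we change is the group on C5. C5 takes on no new bond of its own, but it stands right next to C6, and C6 does take one. We are looking at a change one atom away from a forming bond.

The forecaster reasoned that the aldehyde group and the trifluoromethyl group would pull density from the alkene and that the diene's filled orbital would govern the reaction. Raising that filled orbital should lower the barrier. The forecaster reasoned that a methoxy group on C5 would place extra density on C1 and C6, but was mistaken about C1, since resonance from that group feeds only the C6 end. It reasoned that a methyl group would donate only weakly. It expected the methoxy member to have the lower barrier and guessed a definite gap between the two.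

Energies are given in electronic energy at ωB97M-V/def2-TZVP//B3LYP-D3(BJ)/def2-SVP in the gas phase, unless something else is named, and a barrier is counted from the separated molecules. The blind forecast that the methoxy member would have the lower barrier does not hold: the barrier in electronic energy above the separated molecules at ωB97M-V/def2-TZVP//B3LYP-D3(BJ)/def2-SVP in the gas phase for the methoxy member, 14.6 kcal/mol, is higher than that for the methyl member, 13.0 kcal/mol. On the size of the gap, the blind forecast of 4.0 kcal/mol for the gap by which the methoxy member would lie below the other, both barriers taken in electronic energy above the separated molecules at ωB97M-V/def2-TZVP//B3LYP-D3(BJ)/def2-SVP in the gas phase, came out 5.6 kcal/mol too large. Put as one step from member to member, the barrier in electronic energy above the separated molecules at ωB97M-V/def2-TZVP//B3LYP-D3(BJ)/def2-SVP in the gas phase of the methoxy member lies 1.6 kcal/mol above that of the methyl member.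

Now we look inside each transition state, and we need our terms on the board: by bond order is meant the Wiberg bond order in the IAO basis, by charge the IAO charge, at B3LYP-D3(BJ)/def2-SVP. Where on the path do we stand? The transition state is early in both members.

Next, the two new bonds. The group stands on C5, beside C6. Let us take C6-C9 and then C1-C2, at the other end of the diene. How do these two stand against each other in the methyl member? At the transition state of the methyl member, C1-C2 is further along than C6-C9. How evenly do the two forming bonds move in each member? The synchronicity at the transition state of the methyl member, 0.70, is smaller than that at the transition state of the methoxy member, 0.77.

We go round the remaining reacting carbons. The two members are about the same in the mean share of their change in bond order that the two forming bonds have made, the charge on C1, the charge on C2 and the charge on C9, all at the transition state. Where does each member end up once the ring has closed? The reaction energy in electronic energy between the separate, relaxed molecules of the two sides at ωB97M-V/def2-TZVP//B3LYP-D3(BJ)/def2-SVP in the gas phase for the methyl member, -50.4 kcal/mol, and that for the methoxy member, -50.1 kcal/mol, are about the same.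

Back to C6, the carbon beside the changed group, and what it carries at the transition state. The charge on C6 at the transition state of the methoxy member, -0.30 e, is more negative than that at the transition state of the methyl member, -0.26 e. Does the charge on C6 go along with the barrier in this pair?

In this pair the lower barrier in electronic energy above the separated molecules at ωB97M-V/def2-TZVP//B3LYP-D3(BJ)/def2-SVP in the gas phase goes with the less negative charge on C6 at the transition state.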